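Which molecules stand on each side of the step `C[S@:3](=[O:5])[S:2][CH2:7]c1ccccc1Cl>>C[S:3][OH:5].Clc1ccccc1[CH:7]=[S:2]`, and which bonds are new on the product side and which are gone?

S3 carries a methyl group, a doubly bonded oxygen O5 and the sulfur S2, and it is drawn with a defined configuration. C7 is a methylene carbon between S2 and a benzene ring, and that ring bears a chlorine on the carbon next to the one holding C7. H7 is one of the two hydrogens on C7.

The step drawn here, read from left to right, is a syn elimination of a thiosulfinate over five centres, giving a thiocarbonyl compound and a sulfenic acid.

The left side is one molecule, the thiosulfinate `C[S@:3](=[O:5])[S:2][CH2:7]c1ccccc1Cl`, in which O5, S3, S2, C7 and H7 form an open chain of five atoms. The right side holds two molecules. The sulfenic acid `C[S:3][OH:5]` has S3 bonded to the methyl group and O5, and O5 bonded to the former H7. The thiocarbonyl compound `[S:2]=[CH:7]c1ccccc1Cl` has C7 bonded to S2, the chlorinated ring and its one remaining hydrogen.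

H7-O5 is the new bond, and H7 passes from C7 to O5. H7-C7 and S2-S3 break, and the two sulfur atoms end up in separate molecules. C7-S2 rises to a double bond. S3-O5 drops to a single bond.

A reaction energy is the difference between the separate, relaxed molecules of the two sides; all energies are electronic energies in the gas phase; one set of geometries, optimised at B3LYP-D3(BJ)/def2-SVP, serves both levels.

This step's reaction energy is 6.2 kcal/mol at B3LYP/def2-SVP and 15.0 kcal/mol at B3LYP-D3(BJ)/def2-SVP, a shift of +8.8 kcal/mol.

In this class, with 83 steps counted, the median shift is +7.3 kcal/mol, with eight of ten between +6.1 kcal/mol and +8.6 kcal/mol; this step is among those counted and lies over that span.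

With a further step of this class in hand, the class's rule gives that step's reaction energy at B3LYP-D3(BJ)/def2-SVP as the one at B3LYP/def2-SVP plus 7.3 kcal/mol; 1.3 kcal/mol is the margin, as far as that span reaches from the median; it is the shift's spread that the margin measures: how near either level comes to the true value is another matter.

Worked on this step, 6.2 kcal/mol plus 7.3 kcal/mol makes 13.5 kcal/mol, against 15.0 kcal/mol at B3LYP-D3(BJ)/def2-SVP; the two values lie 1.5 kcal/mol apart, outside the margin.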